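Take the reaction as drawn and read it with me: `C/[N+:5]([CH2-:1])=[CH:9]\[C:8](C)=O.C[C:4]#[CH:6]>>C[N:5]1[CH2:1][CH:6]=[C:4](C)[C@H:9]1[C:8](C)=O`. What sits on the reacting atoms? Start with the molecule on the left. C1 is a methylene end with two hydrogens and a negative formal charge, and it hangs on N5. N5 carries the positive formal charge and a methyl group, and it shares a double bond with C9. And C9? It holds one hydrogen, and next to it stands C8, the carbonyl carbon of an acetyl group, with its oxygen and its own methyl group. Now turn to the molecule on the right. Its two reacting atoms differ as drawn: C6 is the terminal carbon with one hydrogen, and C4 bears a methyl group. A triple bond joins them.

The step drawn here, read from left to right, is a 1,3-dipolar cycloaddition of an azomethine ylide to an alkyne.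

Which bonds must form? You can read them off the product, `C[C:8](=O)[C@@H:9]1[C:4](C)=[CH:6][CH2:1][N:5]1C`. There are two: C9-C4 forms, and C1-C6 forms. Does any bond break as drawn? None does. C4-C6 is a double bond in the product, where the alkyne had a triple bond.

Now count the ring of the product. It has five members, one of them a nitrogen. Walk round it and you pass N5, C1, C6, C4 and C9, and then you are back at N5.

Where have the groups gone? The methyl group stays on N5, the methyl group of the alkyne stays on C4, and the acetyl group stays on C9, with C8 outside the ring and its carbonyl drawn as in the ylide. You can see what that does to the substitution pattern of the ring: C4 and C9, the two ring carbons that carry a group, are bonded to each other, and C1 and C6, which carry only hydrogens, are bonded to each other. C6 keeps its one hydrogen and C1 keeps its two. C9 keeps its hydrogen too, and it is a stereocentre in the product. What of the formal charges? The product has none, and N5 there has three single bonds.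

A bond's progress is the share made of its change in Wiberg bond order from end to end of the path; the energies, electronic, in the gas phase, at B3LYP-D3(BJ)/def2-SVP, count from the complex of the two partners. The step has a barrier of 9.8 kcal/mol and a reaction energy of -60.3 kcal/mol. The saddle point in numbers: C9-C4 2.58 Å (bond order 0.19) and C1-C6 2.23 Å (bond order 0.31). The 123 steps of its class, computed alike, have a median of 21% for how far the two forming bonds have come at the saddle point, and eight of ten lie between 15% and 23%; here it is 24% on the mean: this step lies at the upper edge of that span, within a point of its end. Of these steps the half with a reaction energy of -67.2 kcal/mol or under has its saddle points at a median of 19%, the other half at 22%: in this class the bonds have come less far at the saddle points of the more downhill steps; this step is of the less downhill half. Its class beside two others computed alike, in the order of their median reaction energies; each gives that median and the median of how far the bonds have come at the saddle points: this step's class, 123 steps: -67.2 kcal/mol, 21%; a rearrangement of an isocyanide to a nitrile, 195 steps: -19.3 kcal/mol, 61%; a Chugaev elimination, 42 steps: +2.6 kcal/mol, 45%. On a next step of this step's class allow for 6 points to either side of the class's median: eight of ten or more of its steps lie within that; less far the more downhill that next step is.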